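Notes for later, one pair of reactions. The cyanomethyl member is `C[C:2](=O)[O:6]/[CH:8]=[C:5](/CC#N)[C:9](C)=[O:3]>>C[C:2](=O)[O:3]/[C:9](C)=[C:5](/CC#N)[CH:8]=[O:6]`, and the cyclopentyl member is `C[C:2](=O)[O:6]/[CH:8]=[C:5](/C1CCCC1)[C:9](C)=[O:3]>>C[C:2](=O)[O:3]/[C:9](C)=[C:5](/C1CCCC1)[CH:8]=[O:6]`.

The two reactions shown share their class: either one, taken from left to right as drawn, is a 1,5-shift of an acyl group between the two oxygens of an enol ester of a 1,3-dicarbonyl compound.

One group is changed between the two structures, the one on C5: a cyanomethyl group in the cyanomethyl member, a cyclopentyl group in the cyclopentyl member. On the left-hand side of each reaction stands an enol ester. The acetyl carbon C2 is bonded to O6, O6 to the enol carbon C8, which bears one hydrogen, and C8 is double-bonded to C5. C5 also carries C9, a ketone carbon with a methyl group and the double-bonded oxygen O3. On the right-hand side stands another enol ester, this time of C9, the carbon with the methyl group, and C5 carries an aldehyde group made up of C8 and O6. The new bond is O3-C2, and O6-C2 is lost. C8-O6 rises to a double bond and O3-C9 drops to a single bond. C9-C5 rises to a double bond and C5-C8 drops to a single bond. On both sides the changed group sits directly on C5, an atom whose bonds change. C2 stands three bonds from C5, through O6 on the left and through O3 on the right.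

A difference of 1.0 kcal/mol or less is too close to call; above that, the lower reaction energy is the more negative or less positive one; a reaction energy is, for both members, the difference between the reactant and the product, each at its lowest located minimum, left-hand side subtracted from right-hand side; the same structures, those optimised at B3LYP-D3(BJ)/def2-SVP, are used at both levels; the four reaction energies are electronic energies, computed for the gas phase.

Taken at M06-2X/def2-TZVP, the reaction energy is 4.1 kcal/mol in the cyanomethyl member's case and 5.4 kcal/mol in the cyclopentyl member's; the two differ by 1.3 kcal/mol, with the cyanomethyl member the lower.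

At ωB97M-V/def2-TZVP the reaction energy of the cyanomethyl member is 3.8 kcal/mol and that of the cyclopentyl member 4.9 kcal/mol: a difference of 1.1 kcal/mol, and the cyanomethyl member lies lower.

The cyclopentyl member's reaction energy less the cyanomethyl member's equals the energy of an exchange on paper, in which the cyclopentyl member's reaction runs forwards and the cyanomethyl member's backwards.

From M06-2X/def2-TZVP to ωB97M-V/def2-TZVP, -0.3 kcal/mol is the shift of the cyanomethyl member's reaction energy and -0.5 kcal/mol that of the cyclopentyl member's; the difference reads +1.3 kcal/mol at M06-2X/def2-TZVP and +1.1 kcal/mol at ωB97M-V/def2-TZVP and so changes by 0.2 kcal/mol.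

For 310 pairs from 234 reactions of the class, 0.2 kcal/mol is the median size of a difference's change, 0.1 kcal/mol that of a reaction energy's shift; in eight pairs out of ten the change is 0.3 kcal/mol or less; of 93 pairs with a lower member at M06-2X/def2-TZVP, that member is still the lower at ωB97M-V/def2-TZVP in 84, the other one in none, and the call is too close in 9; that count includes this pair.

For one more pair from the class, take the difference as it stands at M06-2X/def2-TZVP and use that value at ωB97M-V/def2-TZVP: eight pairs out of ten stay within 0.3 kcal/mol; the ranking is kept in 84 of 93 ranked pairs; for a single reaction energy the median shift, 0.1 kcal/mol, is not above the 0.2 kcal/mol by which a difference changes; what is measured is the change of level, not the error of either level.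

In this pair the difference changes by 0.2 kcal/mol, within the rule's 0.3 kcal/mol; at M06-2X/def2-TZVP as at ωB97M-V/def2-TZVP, the lower reaction energy belongs to the cyanomethyl member.

How often such an estimate holds was counted on some computed cases of the class; for further cases it may hold less often.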